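Let us put on the board what the forecaster could see, and what it could see nothing of. It had the two drawn structures, the reactant `C[C:5]1([CH2:8]N)C[N:1]1[N:9]=[CH2:2]` and the product `C/[C:5](C/[N:1]=[N:9]/[CH3:2])=[CH:8]/N`, the list of bonds that change, and the question. It had no energy and no geometry from any calculation.

We read the drawing for ourselves. N1 and C5 belong to a three-membered ring. N1 carries the methyleneamino group, N9 doubly bonded to the terminal carbon C2. C5 carries a methyl group and the aminomethyl carbon C8, and H8 is attached to C8. On going to the product, C8-H8 breaks, C2-H8 forms, and C5-N1 breaks, which opens the small ring. In the same step C5-C8 rises to a double bond, N1-N9 rises to a double bond, and C2-N9 drops to a single bond. The atoms H8, C8, C5, N1, N9 and C2 make a ring of six reacting atoms.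

Now the reasoning from the structures alone. The forecaster reasoned that opening the small ring should help already at the transition state. It thought that the amino group on C8 and the methyl group on C5 would stabilise the growing double bond. The forecaster judged that these features should make the barrier smaller than for an ordinary hydrogen shift of this type. For the geometry, the forecaster pictured the hydrogen about midway between its two carbons, and it expected the ring bond to be stretched well beyond a normal single bond yet still short of cleavage. The forecaster concluded that the transition state would be central.

What does the calculation give for the geometry? At the start we find a C8-H8 distance of 1.10 Å at the reactant end of the path and a C5-N1 distance of 1.47 Å. The saddle point shows 1.34 Å for C2-H8 and 1.51 Å for C8-H8 and 1.73 Å for C5-N1 at the transition state. It carries a single imaginary frequency of 1160i cm-1. Looking at what moves in that mode, of the stretching of the three forming and breaking bonds in the imaginary mode, C8-H8 makes up 54%, and of the stretching of the three forming and breaking bonds in the imaginary mode, C2-H8 makes up 45%. For the ring bond, of the stretching of the three forming and breaking bonds in the imaginary mode, C5-N1 makes up 1%.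

To ask how far each bond has gone we need a convention: charges are IAO charges and bond orders are Wiberg bond orders in the IAO basis, at B3LYP-D3(BJ)/def2-SVP. On that footing, C8-H8 has made 60% of its change in bond order at the transition state, and C2-H8 has made 57% of its change in bond order. For the bond of the small ring, C5-N1 has made 38% of its change in bond order. Over the set, the three forming and breaking bonds have made 52% of their change in bond order on average. The calculation also says that along the path the bonds change in one stage.

How high is the climb? One more convention for the energies: barriers are counted from the minimum at the reactant end of the path; unless something else is named they are given in electronic energy, in the gas phase, at ωB97M-V/def2-TZVP//B3LYP-D3(BJ)/def2-SVP. The calculation gives a 38.8 kcal/mol barrier in electronic energy above the minimum at the reactant end of the path at ωB97M-V/def2-TZVP//B3LYP-D3(BJ)/def2-SVP in the gas phase. Beyond the saddle point it gives a reaction energy of -19.6 kcal/mol in electronic energy between the minima at the two ends of the path at ωB97M-V/def2-TZVP//B3LYP-D3(BJ)/def2-SVP in the gas phase.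

Now we go through the items one at a time. On the bond to the arriving hydrogen: the blind forecast of 1.45 Å for C2-H8 at the transition state came out 0.11 Å too long, which counts as a hit. On the ring bond: the forecast of 2.05 Å for C5-N1 came out 0.32 Å too long. On the position of the saddle point: the blind forecast that the transition state would be central holds: this is a central transition state. On the height: the blind forecast of 30.0 kcal/mol for the barrier in electronic energy above the minimum at the reactant end of the path at ωB97M-V/def2-TZVP//B3LYP-D3(BJ)/def2-SVP in the gas phase came out 8.8 kcal/mol too low.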